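Student: What does this step look like on both sides, and how far apart do its two reaction energies lie?

Tutor: Start with the drawing and the groups on its reacting atoms: `C[C:5]#[N+:8][CH2-:9].O=[N+]([O-])/[CH:6]=[CH:1]/C1CC1>>C[C:5]1=[N:8][CH2:9][C@@H:1](C2CC2)[C@@H:6]1[N+](=O)[O-]`.

As drawn, from left to right, this step is a 1,3-dipolar cycloaddition of a nitrile ylide to an alkene.

On the left stand two molecules. The nitrile ylide `[CH2-:9][N+:8]#[C:5]C` has a methyl group on C5, a positive formal charge on N8 and a negative formal charge on the methylene end, C9. The alkene `O=[N+]([O-])/[CH:6]=[CH:1]/C1CC1` has a double bond, drawn trans, between C6 and C1, with a nitro group on C6 and a cyclopropyl group on C1. The two ends of the ylide, C5 and C9, and the two alkene carbons, C6 and C1, are the four reacting atoms.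

On the right stands one molecule, `C[C:5]1=[N:8][CH2:9][C@@H:1](C2CC2)[C@@H:6]1[N+](=O)[O-]`. Its new ring has five members: three atoms come from the ylide and two from the alkene. Two bonds are new on this side. C5-C6 forms between the methyl-bearing end of the ylide and the nitro-bearing carbon of the alkene, and C9-C1 forms between the methylene end and the cyclopropyl-bearing carbon. C6-C1 drops to a single bond. The triple bond at N8 is drawn double in the product, and the formal charges on N8 and C9 are gone. C1 and C6 are drawn as stereocentres, each with a set configuration.

The class is one in which two molecules become one; the level is B3LYP-D3(BJ)/def2-SVP in the gas phase, for geometries and harmonic frequencies too; for both reaction energies the reactant side's energy is taken off the product side's: a difference between the separate, relaxed molecules of the two sides; free energies are for ideal gases at 298.15 K, each species at 1 atm. For this step the calculation gives a reaction energy of -69.8 kcal/mol in electronic energy and of -50.6 kcal/mol in free energy: its correction is +19.2 kcal/mol. Two molecules end as one, so free motion has turned into vibration: the entropy term alone comes to +14.9 kcal/mol; the rest of the correction, +4.3 kcal/mol, is zero-point energy and thermal enthalpy. Whatever the class, over 22,021 computed steps in which two molecules become one, the largest with 28 non-hydrogen atoms, the median of the corrections is +18.1 kcal/mol and four in five fall between +16.1 kcal/mol and +19.7 kcal/mol; so a step of no known class is estimated by its electronic reaction energy plus 18.1 kcal/mol, with 2.0 kcal/mol as the margin. That count is mostly of cycloadditions, though, and a whole class of any kind can lie outside its margin, often at about 15 kcal/mol. Among 262 counted steps of this class the median correction is +19.4 kcal/mol; +18.3 kcal/mol to +20.3 kcal/mol holds four in five; this step's own correction lies inside that range. To estimate the reaction energy in free energy of a further step of this class, add 19.4 kcal/mol to its electronic reaction energy and allow 1.1 kcal/mol, that range's farthest reach from its median; a margin here is on the correction alone, not on the reaction energy's own accuracy. For this step the coarser estimate is -51.7 kcal/mol, the computed value -50.6 kcal/mol: 1.1 kcal/mol away, inside the coarser rule's margin of 2.0 kcal/mol. By the class's rule the estimate is -69.8 kcal/mol plus 19.4 kcal/mol, or -50.4 kcal/mol: a gap of 0.2 kcal/mol to the computed -50.6 kcal/mol, inside that rule's margin of 1.1 kcal/mol; of the two the class's rule lands nearer. On the same geometries the more reliable ωB97M-V/def2-TZVP gives this step an electronic reaction energy of -76.8 kcal/mol.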